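I read the drawing before anything else. The dimethylamino member is `CN(C)/[N:7]=[C:3](\C)[C:1](C)=O`, and the tert-butyl member is `CC(C)(C)/[N:7]=[C:3](\C)[C:1](C)=O`. In both, C3 carries a methyl group, the acetyl carbon C1 and a double bond to N7. C1 carries its own methyl group and the carbonyl oxygen. N7 carries the one group that varies: a dimethylamino group in one case, a tert-butyl group in the other.

What has to happen? The product of the dimethylamino member is `CN(C)/[N+:7]([C:1](C)=O)=[C-:3]\C`. The acetyl group now sits on N7. C1-N7 forms. C1-C3 breaks. The three reacting atoms make a three-membered ring at the saddle point. In the product as drawn, N7 bears a formal positive charge and C3 a formal negative one. The varied group sits directly on N7, an atom that receives a new bond.

Now the expectation from the structures alone. The forecaster reasoned, mistakenly, that the amino lone pair would push density onto N7 and make it the better nucleophile toward C1; in a hydrazone that lone pair instead pushes density onto the carbon, here C3. It reasoned, also mistakenly, that the neighbouring amino nitrogen could share the positive charge building on N7, which keeps a full octet and cannot pass that charge to the amino nitrogen by resonance. A tert-butyl group was expected to offer only weak inductive support, and it was expected to be squeezed by the incoming acetyl group. The forecaster thought that the hydrazone's own conjugation would trim the advantage without removing it. The dimethylamino member was therefore expected to have the lower barrier, by a moderate margin.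

I need energies now, and I fix the convention: energies are given in electronic energy at B3LYP-D3/TZVP in the gas phase, unless something else is named, and a barrier is counted from the reactant as the data set optimised it on its own. The energies are the RGD1 data set's own, at B3LYP-D3/TZVP; the set assigned each saddle point to its reaction with a trained classifier and reports no path followed from any of them at a DFT level; bond orders and charges are ours, at B3LYP-D3(BJ)/def2-SVP on the data set's geometries.

On the two barriers side by side, the calculation finds that the barrier in electronic energy at B3LYP-D3/TZVP in the gas phase (above the reactant as the data set optimised it on its own) of the dimethylamino member lies 9.8 kcal/mol above that of the tert-butyl member. On the ranking of the two barriers: the blind forecast that the dimethylamino member would have the lower barrier does not hold: the barrier in electronic energy at B3LYP-D3/TZVP in the gas phase (above the reactant as the data set optimised it on its own) for the tert-butyl member, 50.3 kcal/mol, is lower than that for the dimethylamino member, 60.1 kcal/mol. On the size of the gap: the blind forecast of 5.0 kcal/mol for the gap by which the dimethylamino member would lie below the other, both barriers taken in electronic energy at B3LYP-D3/TZVP in the gas phase (above the reactant as the data set optimised it on its own), came out 14.8 kcal/mol too large.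

Next I look at each saddle point. One convention before that: charges are IAO charges and bond orders are Wiberg bond orders in the IAO basis, at B3LYP-D3(BJ)/def2-SVP on the data set's geometries. The varied group stands on N7. I ask about C1-N7, then about C1-C3. By the calculation, at the transition state of the dimethylamino member, C1-N7 is further along than C1-C3. Likewise, C1-N7 is further along than C1-C3 at the transition state of the tert-butyl member. On where the saddle point lies, the transition state is late in both members. Set against each other, the two members are about the same in the share of its change in bond order that C1-N7 has made, the share of its change in bond order that C1-C3 has made and the charge on C1, all at the transition state.

What differs, then? I go to the charge on the atom that bears the group. The calculation finds that the charge on N7 at the transition state of the dimethylamino member, -0.06 e, is more positive than that at the transition state of the tert-butyl member, -0.12 e. Then the carbon that gives up the acetyl group: the charge on C3 at the transition state of the dimethylamino member, -0.01 e, is more negative than that at the transition state of the tert-butyl member, 0.03 e.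

One thing remains, the product side. The calculation finds that the reaction energy in electronic energy at B3LYP-D3/TZVP in the gas phase (between the molecules of the two sides, each as the data set optimised it on its own) for the dimethylamino member, 44.8 kcal/mol, is higher than that for the tert-butyl member, 40.9 kcal/mol.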